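The diene `[CH2:8]=[C:1](C)[C:4](=[CH2:3])F` carries a methyl group on C1 and a fluorine on C4, the two inner carbons; its methylene ends are C8 and C3. The aldehyde `[O:9]=[CH:6]C1CC1` has a cyclopropyl ring on the carbonyl carbon C6, which is double-bonded to O9.

Which bonds must change? C3-C6 forms and C8-O9 forms. C3-C4 drops to a single bond, C1-C8 drops to a single bond and C6-O9 drops to a single bond. C4-C1 rises to a double bond. The reacting atoms form a ring of six atoms at the transition state, which is exo, and the product is `CC1=C(F)C[C@@H](C2CC2)OC1`.

How high should the climb be? The forecaster reasoned that the methyl group and the fluorine would change the diene's reactivity only slightly. It reasoned that substituents on both inner carbons should spare the diene part of its conformational cost. The forecaster judged the aldehyde to be an ordinary one, and it thought that the cyclopropyl ring would do nothing to help the carbonyl carbon. The forecaster expected energy to be released, since two pi bonds would be traded for two sigma bonds. It argued that the carbonyl pi bond given up should cost more than an alkene pi bond would.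

A convention is needed now: barriers are counted from the separated molecules; unless something else is named they are given in electronic energy, in the gas phase, at ωB97M-V/def2-TZVP//B3LYP-D3(BJ)/def2-SVP. The saddle point stands as a 29.3 kcal/mol barrier in electronic energy above the separated molecules at ωB97M-V/def2-TZVP//B3LYP-D3(BJ)/def2-SVP in the gas phase. On that height, the blind forecast of 26.0 kcal/mol for the barrier in electronic energy above the separated molecules at ωB97M-V/def2-TZVP//B3LYP-D3(BJ)/def2-SVP in the gas phase lies 3.3 kcal/mol under the calculated value.

What does the energy balance of the two sides look like? The blind forecast of -21.0 kcal/mol for the reaction energy in electronic energy between the separate, relaxed molecules of the two sides at ωB97M-V/def2-TZVP//B3LYP-D3(BJ)/def2-SVP in the gas phase lies 4.0 kcal/mol over the calculated value.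

What do the vibrations do to the climb? With zero-point energy the calculation has a 30.6 kcal/mol barrier in electronic energy with zero-point energy above the separated molecules at ωB97M-V/def2-TZVP//B3LYP-D3(BJ)/def2-SVP in the gas phase. For the enthalpy, going from electronic energy to enthalpy at B3LYP-D3(BJ)/def2-SVP in the gas phase moves the barrier, counted from the separated molecules, by 0.7 kcal/mol, which counts as about the same.

What does the free energy bring? Going from electronic energy to free energy (harmonic, 1 atm) at B3LYP-D3(BJ)/def2-SVP in the gas phase raises the barrier, counted from the separated molecules, by 13.6 kcal/mol. With the low modes treated otherwise, the same saddle point has a 43.7 kcal/mol barrier in free energy (low modes after Grimme, 1 atm) above the separated molecules at ωB97M-V/def2-TZVP//B3LYP-D3(BJ)/def2-SVP in the gas phase.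

The standard state of a free energy for dissolved species is a concentration of one mole per litre for each species, in place of a gas at one atmosphere. Referred to that state, the computed climb is a 41.1 kcal/mol barrier in free energy (harmonic, 1 M) above the separated molecules at ωB97M-V/def2-TZVP//B3LYP-D3(BJ)/def2-SVP in the gas phase.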